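Which bonds have to be made and broken can be read from the labels of the drawn reaction: `CCC[CH2:2][CH2:8][O:6][C:3](SC)=[S:5]>>CCC[CH:2]=[CH2:8].CS[C:3](=[O:6])[SH:5]`. As drawn, from left to right, this step is a Chugaev elimination. Two bonds break, one forms, and three others change order. The left side is a single molecule, `CCC[CH2:2][CH2:8][O:6][C:3](=[S:5])SC`, a xanthate ester with no added reagent drawn beside it. A straight pentyl chain is joined through O6 to the thiocarbonyl carbon C3. C3 also bears a methylthio group and the double-bonded sulfur S5. Along the chain, C8 is the methylene carbon on O6, and C2 is the next carbon, a methylene too. C2 carries H2, a second hydrogen and a propyl tail. C8 carries two hydrogens. The reacting atoms are C2, C8, O6, C3, S5 and H2; the methylthio group and the propyl tail stay as they are. At one end of this set, H2-C2 breaks and H2-S5 forms, so a hydrogen passes from the chain to sulfur. At the other, C8-O6 breaks, so the chain parts from the oxygen. C2-C8 rises to a double bond. O6-C3 rises to a double bond. C3-S5 drops to a single bond. At the saddle point, the reacting atoms form a ring of six atoms, running C2, H2, S5, C3, O6, C8 and back to C2. Two molecules stand on the right. `[CH2:8]=[CH:2]CCC` is a terminal alkene: C8 is now a methylene end, and C2 bears one hydrogen and the propyl tail. `CS[C:3](=[O:6])[SH:5]` has a carbonyl at C3, with O6 as its oxygen, and S5 is now a thiol sulfur bearing the former H2. B3LYP-D3(BJ)/def2-SVP, gas phase, for energies, geometries and harmonic frequencies alike; in this class one molecule passes through the saddle point, and both barriers count from the reactant at its lowest located minimum. Added here is the change in zero-point energy, the energy that a molecule's vibrations keep even at absolute zero. The barrier goes from 38.8 kcal/mol in electronic energy to 34.2 kcal/mol with zero-point energy: by -4.6 kcal/mol. Four in five of 109 counted reactions of the class show a correction from -5.2 kcal/mol to -3.6 kcal/mol, median -4.5 kcal/mol. What to try on a further reaction of the class: take off 4.5 kcal/mol, allow a margin of 0.9 kcal/mol; at least four cases in five stayed inside that. For this reaction the median correction gives 34.3 kcal/mol, the computed barrier 34.2 kcal/mol: a gap of 0.1 kcal/mol, inside the margin.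

How often such an estimate holds was counted on some computed cases of the class; for further cases it may hold less often.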